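The ring in which the bonds change runs through six atoms of this reaction: `C[C:2](C)=[N+:5](C1CC1)[B-:9](F)(F)[CH2:1][CH:6]=[CH2:8]>>C[C:2](C)([CH2:8][CH:6]=[CH2:1])[N:5](C1CC1)[B:9](F)F`.

Walk round it on the left-hand structure. C2 carries two methyl groups and is double-bonded to N5. N5 bears a cyclopropyl group and the positive formal charge, and it is joined to B9. B9 bears two fluorine atoms and the negative formal charge, and it carries C1, a methylene carbon. C1 is joined to C6, and C6 is double-bonded to C8, the terminal carbon. C8 and C2 close the ring, with no bond drawn between them on this side.

What does the right-hand structure change? C8-C2 forms and C1-B9 breaks. C6-C1 rises to a double bond, while C8-C6 drops to a single bond. N5-C2 drops to a single bond as well, and the two formal charges are gone. As drawn, from left to right, this step is a transfer of the allyl group from boron to the imine carbon within the adduct of an allylborane with an imine, over a ring of six, giving an aminoborane.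

That leaves three open questions. How high is the saddle point between these two structures? How much does that number move when the level of theory changes? Where does the step end?

Start with the height. For what comes, energies are given in electronic energy at ωB97M-V/def2-TZVP//B3LYP-D3(BJ)/def2-SVP in the gas phase and a barrier is counted from the reactant at its lowest located minimum, unless something else is named. At the saddle point, the six atoms lie roughly as in the chair form of cyclohexane. The climb to this chair is a 13.6 kcal/mol barrier at ωB97M-V/def2-TZVP//B3LYP-D3(BJ)/def2-SVP in the gas phase, in electronic energy, above the reactant at its lowest located minimum.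

Does the number stay put from level to level? Keep the geometries and change the level alone: with the saddle point and the minima on both sides kept as optimised at B3LYP-D3(BJ)/def2-SVP, the barrier in electronic energy above the reactant at its lowest located minimum in the gas phase comes to 10.0 kcal/mol at B3LYP-D3(BJ)/def2-SVP, 9.4 kcal/mol at B3LYP-D3(BJ)/6-31G(d), 12.6 kcal/mol at M06-2X/def2-TZVP, 8.2 kcal/mol at PBE0-D3(BJ)/def2-SVP and 13.6 kcal/mol at ωB97M-V/def2-TZVP.

How does each level compare with the one that supplied the geometries? In the first pairing, set against B3LYP-D3(BJ)/def2-SVP, B3LYP-D3(BJ)/6-31G(d)//B3LYP-D3(BJ)/def2-SVP moves the barrier, counted from the reactant at its lowest located minimum, by 0.6 kcal/mol: the two values count as about the same; both barriers are in electronic energy in the gas phase. In the second, set against B3LYP-D3(BJ)/def2-SVP, M06-2X/def2-TZVP//B3LYP-D3(BJ)/def2-SVP raises the barrier, counted from the reactant at its lowest located minimum, by 2.6 kcal/mol; both barriers are in electronic energy in the gas phase. In the third, set against B3LYP-D3(BJ)/def2-SVP, PBE0-D3(BJ)/def2-SVP//B3LYP-D3(BJ)/def2-SVP lowers the barrier, counted from the reactant at its lowest located minimum, by 1.8 kcal/mol; both barriers are in electronic energy in the gas phase.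

Where does the path end? It arrives at the aminoborane `C=CCC(C)(C)N(B(F)F)C1CC1`. The step has a -14.7 kcal/mol reaction energy at B3LYP-D3(BJ)/def2-SVP in the gas phase, in electronic energy, between the minima at the two ends of the path. It also has a -16.9 kcal/mol reaction energy at ωB97M-V/def2-TZVP//B3LYP-D3(BJ)/def2-SVP in the gas phase, in electronic energy, between the minima at the two ends of the path.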